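In `COC(=O)[C:6]#[N+:5][N-:4]C` the three reacting atoms stand in a row: C6 bears a methyl ester group, N5 is the central atom with the formal positive charge, and N4 bears a methyl group and the formal negative charge. In `N#C/[CH:8]=[CH:1]/C#N` each of the two alkene carbons C8 and C1 carries one hydrogen and one cyano group, the cyano groups lying trans across the double bond. Two new bonds close the ring: C6-C8 forms and N4-C1 forms. In the same step C6-N5 drops to a double bond and C8-C1 drops to a single bond. The product `COC(=O)[C:6]1=[N:5][N:4](C)[C@H:1](C#N)[C@H:8]1C#N` holds a ring of five atoms as drawn, with the ester group still on C6 and a cyano group on each of C1 and C8.

The forecaster reasoned that an electron-rich three-atom unit meeting an alkene emptied by two cyano groups should leave a small frontier orbital gap, so that the barrier should be low. It reasoned that the ester group on C6 would temper the nucleophilicity of that unit, and it thought this effect would add only slightly to the barrier. For the reaction energy the forecaster argued that the trade of two pi bonds for two sigma bonds should release much energy. The forecaster thought that the loss of the dipolar character, and the conjugation kept between the ester group and the remaining double bond, would add to that release.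

One convention comes before any energy: barriers are counted from the separated molecules; unless something else is named they are given in electronic energy, in the gas phase, at ωB97M-V/def2-TZVP//B3LYP-D3(BJ)/def2-SVP. On that footing the calculation finds a 0.8 kcal/mol barrier in electronic energy above the separated molecules at ωB97M-V/def2-TZVP//B3LYP-D3(BJ)/def2-SVP in the gas phase. The blind forecast of 9.0 kcal/mol for the barrier in electronic energy above the separated molecules at ωB97M-V/def2-TZVP//B3LYP-D3(BJ)/def2-SVP in the gas phase was 8.2 kcal/mol too high. For the whole step the computed result is a reaction energy in electronic energy between the separate, relaxed molecules of the two sides at ωB97M-V/def2-TZVP//B3LYP-D3(BJ)/def2-SVP in the gas phase that comes to -66.6 kcal/mol. On the energy between the two sides, the blind forecast of -47.0 kcal/mol for the reaction energy in electronic energy between the separate, relaxed molecules of the two sides at ωB97M-V/def2-TZVP//B3LYP-D3(BJ)/def2-SVP in the gas phase was 19.6 kcal/mol too high.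

The same saddle point can also be counted from another starting point. The two molecules form a complex on their way to the saddle point, and from that zero the optimised structures give a 7.4 kcal/mol barrier in electronic energy above the complex of the two partners at ωB97M-V/def2-TZVP//B3LYP-D3(BJ)/def2-SVP in the gas phase. At the geometry's own level, counted from the complex of the two partners the barrier in electronic energy at B3LYP-D3(BJ)/def2-SVP in the gas phase is 9.4 kcal/mol higher than counted from the separated molecules. One caution: in a basis of this size each partner borrows the other's basis functions once the two are close, which lowers the complex and the transition state by a few kcal/mol against the separated molecules (basis-set superposition).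

The level of theory is the remaining variable. Side by side, keeping the structures of the saddle point and of the minima on both sides as B3LYP-D3(BJ)/def2-SVP gave them, the barrier in electronic energy above the separated molecules in the gas phase is -4.2 kcal/mol at B3LYP-D3(BJ)/def2-SVP, -0.5 kcal/mol at B3LYP-D3(BJ)/def2-TZVP, -1.5 kcal/mol at PBE0-D3(BJ)/def2-TZVP, 2.9 kcal/mol at ωB97X-D/def2-TZVP and 0.8 kcal/mol at ωB97M-V/def2-TZVP. Against the geometry's own level, in electronic energy in the gas phase, the change from B3LYP-D3(BJ)/def2-SVP to B3LYP-D3(BJ)/def2-TZVP//B3LYP-D3(BJ)/def2-SVP raises the barrier, counted from the separated molecules, by 3.7 kcal/mol. With the second functional, in electronic energy in the gas phase, the change from B3LYP-D3(BJ)/def2-SVP to PBE0-D3(BJ)/def2-TZVP//B3LYP-D3(BJ)/def2-SVP raises the barrier, counted from the separated molecules, by 2.7 kcal/mol. Finally, in electronic energy in the gas phase, the change from B3LYP-D3(BJ)/def2-SVP to ωB97X-D/def2-TZVP//B3LYP-D3(BJ)/def2-SVP raises the barrier, counted from the separated molecules, by 7.0 kcal/mol.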